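`[CH:3]#[N+:7][CH2-:6].C/[CH:1]=[CH:5]/C=O>>C[C@@H:1]1[CH2:6][N:7]=[CH:3][C@H:5]1C=O`

`CC[C:3]#[N+:7][CH2-:6].C/[CH:1]=[CH:5]/C=O>>CC[C:3]1=[N:7][CH2:6][C@H:1](C)[C@H:5]1C=O`

One class holds both reactions shown: taken from left to right as drawn, either one is a 1,3-dipolar cycloaddition of a nitrile ylide to an alkene.

The single change between the two reactions stands at C3: the hydrogen member carries a hydrogen atom there, the ethyl member an ethyl group. The left-hand side of each reaction holds two separate molecules. One is the nitrile ylide, whose three-atom chain runs from C3 through N7 to C6, with a carbon-nitrogen triple bond, a positive formal charge on N7 and a negative formal charge on the methylene carbon C6. The other, in both members, is an alkene with a methyl group on C1 and an aldehyde group on C5. The right-hand side holds one neutral molecule. It has two new bonds, C3-C5 and C6-C1. The double bond C5-C1 drops to a single bond. The carbon-nitrogen triple bond of the ylide is gone, and a carbon-nitrogen double bond stands in its place. Each product contains a five-membered ring of four carbons and one nitrogen. The ethyl group sits directly on an atom whose bonds change, on both sides: on the left on the triple-bonded carbon C3, on the right on the ring carbon C3, which bears the new bond C3-C5.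

Structures are not part of the comparison: reactants and products are those of B3LYP-D3(BJ)/def2-SVP, and so are the harmonic frequencies; the level B3LYP-D3(BJ)/def2-SVP and the gas phase are common to the four reaction energies; right-hand side less left-hand side, taken between the separate, relaxed molecules of the two sides: that is either member's reaction energy; a difference of 1.0 kcal/mol or less is too close to call; above that, the lower reaction energy is the more negative or less positive one; a molecule's zero-point-corrected energy takes in, beside the electronic energy, the energy that its harmonic vibrations keep at absolute zero.

In electronic energy the reaction energy of the hydrogen member is -64.0 kcal/mol and that of the ethyl member -66.1 kcal/mol: the ethyl member is lower in reaction energy by 2.1 kcal/mol.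

The hydrogen member has a reaction energy of -57.7 kcal/mol in the zero-point-corrected energy, the ethyl member one of -60.6 kcal/mol: a difference of 2.9 kcal/mol, and the ethyl member lies lower.

Run the ethyl member's reaction forwards and the hydrogen member's backwards, on paper: the energy of that exchange is the ethyl member's reaction energy less the hydrogen member's.

As the kind of energy changes, the hydrogen member's reaction energy shifts by +6.3 kcal/mol, the ethyl member's by +5.5 kcal/mol: the difference goes from -2.1 kcal/mol to -2.9 kcal/mol, a change of 0.8 kcal/mol.

In this class, where 149 pairs of 176 reactions are counted, this change of the kind of energy shifts a reaction energy by 6.2 kcal/mol and the difference within a pair by 0.2 kcal/mol, median sizes; in eight pairs out of ten the difference changes by at most 0.5 kcal/mol; 115 pairs can be ranked in electronic energy, and in the zero-point-corrected energy the ranking is unchanged in 112, reversed in none and lost, as too close, in 3; this pair is part of that count.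

Given a further pair from this class, carry the difference in electronic energy over unchanged; eight times out of ten the difference in the zero-point-corrected energy lies within 0.5 kcal/mol of that; the ranking is kept in 112 of 115 ranked pairs; single reaction energies are shifted at least twice as much, 6.2 kcal/mol against 0.2 kcal/mol in the median; the 0.5 kcal/mol reflects how the differences scatter, not how accurate the harmonic treatment is.

In this pair the difference changes by 0.8 kcal/mol, outside the rule's 0.5 kcal/mol; the ethyl member stays the lower member, in electronic energy and in the zero-point-corrected energy.

How often such an estimate holds was counted on some computed cases of the class; for further cases it may hold less often.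

With the geometries unchanged, a better level, ωB97M-V/def2-TZVP, gives electronic reaction energies of -70.7 kcal/mol for the hydrogen member and -73.2 kcal/mol for the ethyl member.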